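Notes on one pair. Draw it out: `C[C:1]#[N+:2][CH2-:8].CS[C:7]#[CH:5]>>CS[C:7]1=[CH:5][C:1](C)=[N:2][CH2:8]1`. The ylide `[CH2-:8][N+:2]#[C:1]C` has a methyl group on C1, then N2, and ends in the methylene carbon C8. The alkyne `[CH:5]#[C:7]SC` carries the methylthio group on C7 and a hydrogen on C5. C1-C5 forms and C8-C7 forms in the same step. The product `CS[C:7]1=[CH:5][C:1](C)=[N:2][CH2:8]1` has a five-membered ring. The partner in the other member is `[CH:5]#[C:7]C(C)C`, with an isopropyl group in the same place. That is the one change, and it sits directly on C7, an atom of a forming bond. The ylide is the same in both.

The forecaster pictured the ylide as a nucleophilic partner and expected the barrier to depend chiefly on how well the alkyne accepts electron density. The forecaster reasoned that sulfur would leave C7 electron-poor and C5 electron-rich, and that this pattern would help both forming bonds. It argued that sulfur should lower the empty orbital of the alkyne. It expected the isopropyl group to raise that orbital and to offer no useful polarization. It thought the branched group on C7 would get in the way of C8. The forecaster expected the methylthio member to have the lower barrier, and it guessed a figure for the gap.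

Now the energies: unless the sentence names something else, read every energy as electronic energy at ωB97M-V/def2-TZVP on geometries from B3LYP-D3(BJ)/def2-SVP in the gas phase and every barrier as measured from the separated molecules. The blind forecast that the methylthio member would have the lower barrier holds: the barrier in electronic energy above the separated molecules at ωB97M-V/def2-TZVP//B3LYP-D3(BJ)/def2-SVP in the gas phase for the isopropyl member, 9.5 kcal/mol, is higher than that for the methylthio member, 4.8 kcal/mol. On the size of the gap, the blind forecast of 3.0 kcal/mol for the gap by which the methylthio member would lie below the other, both barriers taken in electronic energy above the separated molecules at ωB97M-V/def2-TZVP//B3LYP-D3(BJ)/def2-SVP in the gas phase, came out 1.7 kcal/mol too small, which counts as a hit. Going from methylthio to isopropyl on C7, the barrier in electronic energy above the separated molecules at ωB97M-V/def2-TZVP//B3LYP-D3(BJ)/def2-SVP in the gas phase of the isopropyl member lies 4.7 kcal/mol above that of the methylthio member. A second energy for the same pair: the barrier in electronic energy above the separated molecules at B3LYP-D3(BJ)/def2-SVP in the gas phase for the isopropyl member, 6.9 kcal/mol, is higher than that for the methylthio member, 1.9 kcal/mol.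

Now the transition states. With the change on C7, what does C8-C7 look like in each? C8-C7 at the transition state of the methylthio member, 2.68 Å, is longer than that bond at the transition state of the isopropyl member, 2.53 Å. The other new bond, at the alkyne carbon C5, is C1-C5. C1-C5 at the transition state of the methylthio member, 2.39 Å, is shorter than that bond at the transition state of the isopropyl member, 2.45 Å. Inside the methylthio member, C1-C5 at the transition state of the methylthio member, 2.39 Å, is shorter than C8-C7, 2.68 Å. Inside the isopropyl member, C1-C5 at the transition state of the isopropyl member, 2.45 Å, is shorter than C8-C7, 2.53 Å.

A note for what comes next: bond orders are Wiberg bond orders in the IAO basis, at B3LYP-D3(BJ)/def2-SVP. The mean share of their change in bond order that the two forming bonds have made at the transition state of the methylthio member, 16%, and that at the transition state of the isopropyl member, 19%, are about the same. At the transition state of the isopropyl member, C8-C7 and C1-C5 are about equally far along. How evenly do the two bonds change? The synchronicity at the transition state of the isopropyl member, 0.97, is larger than that at the transition state of the methylthio member, 0.87. Placed along the path, the transition state is early in both members. At the end of the path, the reaction energy in electronic energy between the separate, relaxed molecules of the two sides at ωB97M-V/def2-TZVP//B3LYP-D3(BJ)/def2-SVP in the gas phase for the methylthio member, -100.2 kcal/mol, is lower than that for the isopropyl member, -96.6 kcal/mol.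

Does the barrier go along with the C1-C5 distance at the transition state here?

In this pair the lower barrier in electronic energy above the separated molecules at ωB97M-V/def2-TZVP//B3LYP-D3(BJ)/def2-SVP in the gas phase goes with the shorter C1-C5 distance at the transition state.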